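The same two molecules stand at the start of both paths, and what differs is the way round in which they join. One partner is `C[CH:2]=[N+:8]=[N-:1]`. Here C2 carries a methyl group, and N8 links it to the terminal nitrogen N1. The other partner is `COC[C:7]#[C:6]C`, where C7 and C6 share a triple bond, C7 carries the methoxymethyl group and C6 a methyl group. Both ends of the three-atom chain must bond to a carbon of that triple bond, and a ring of five atoms closes.

There are two ways to do this. Path 2 is drawn as `C[CH:2]=[N+:8]=[N-:1].COC[C:7]#[C:6]C>>COC[C:7]1=[C:6](C)[N:1]=[N:8][C@H:2]1C`: C2-C7 forms and N1-C6 forms. Path 1 is drawn as `C[CH:2]=[N+:8]=[N-:1].COC[C:7]#[C:6]C>>COC[C:7]1=[C:6](C)[C@H:2](C)[N:8]=[N:1]1`: C2-C6 forms and N1-C7 forms. On both paths C2-N8 drops to a single bond and C6-C7 drops to a double bond. The two products carry the same atoms, and they differ in which substituted carbon stands next to C2 and which next to N1.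

The drawings leave several things open. How far apart are the reacting atoms at each saddle point? How high is each barrier? Do the two products differ in energy? Where do the two saddle points differ in charge? Each question needs its own number.

For what comes next, bond orders are Wiberg bond orders in the IAO basis and charges are IAO charges, at B3LYP-D3(BJ)/def2-SVP. Take the geometry of path 2 to begin with. The optimised structure has C2-C7 at 2.27 Å and N1-C6 at 2.34 Å at the transition state of path 2. The rival structure shows C2-C6 at 2.26 Å and N1-C7 at 2.34 Å at the transition state of path 1. Do these distances place the saddle points near the starting molecules or near the products? The transition state is early in both paths.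

Geometry alone gives no height, so energies must come in now. The level is ωB97M-V/def2-TZVP//B3LYP-D3(BJ)/def2-SVP in the gas phase and the energies are given in electronic energy, unless something else is named; a barrier is counted from the separated molecules. How high does each path go from there? Going from path 2 to path 1 raises the barrier in electronic energy above the separated molecules at ωB97M-V/def2-TZVP//B3LYP-D3(BJ)/def2-SVP in the gas phase by 1.8 kcal/mol, from 13.4 kcal/mol to 15.2 kcal/mol. Between the two, path 2 is favoured over path 1, of the paths computed.

A careful reader will now ask what sets the two saddle points apart. The products are the obvious thing to test, as each path closes its own ring. Setting them side by side, the reaction energy in electronic energy between the separate, relaxed molecules of the two sides at ωB97M-V/def2-TZVP//B3LYP-D3(BJ)/def2-SVP in the gas phase on path 2, -59.5 kcal/mol, and that on path 1, -58.9 kcal/mol, are about the same.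

Next come the atoms of the three-atom chain, the two ends that make the new bonds. For these, the two paths are about the same in the charge on C2 and the charge on N1, all at the transition state.

That leaves the two carbons of the triple bond, where the paths swap partners. One structure shows C7 with a charge of -0.13 e at the transition state of path 2, beside C6 with a charge of -0.06 e. The other shows C6 with a charge of -0.08 e at the transition state of path 1, beside C7 with a charge of -0.11 e.

One check remains, on the pair of barriers from the calculation that supplied the geometries: the barrier in electronic energy above the separated molecules at B3LYP-D3(BJ)/def2-SVP in the gas phase on path 2, 9.7 kcal/mol, is lower than that on path 1, 12.1 kcal/mol.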